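On and next to the reacting atoms sit a methylene end, an acetyl group and two nitrogen groups, as the drawing shows: `[NH:7]=[CH2:1].[H]/N=[C:4](\NO)[C:8](C)=O>>[H]/N=[C:4](\NO)[CH2:1][NH:7][C:8](C)=O`. A class here gathers steps in which the same bonds change; in this step a carbon-carbon bond forms, a carbon-nitrogen bond forms, a carbon-carbon bond breaks and a carbon-nitrogen double bond becomes a single bond; its fellow members are steps that start from two molecules, from a public data set, recomputed here. Membership goes by the changing bonds and by which of them share an atom, not by what else the molecules bear; the largest member has 10 non-hydrogen atoms. One molecule is methanimine, `[CH2:1]=[NH:7]`, a bare carbon-nitrogen double bond: C1 is a methylene end with two hydrogens, and N7 carries one hydrogen. The other molecule, `[H]/N=[C:4](\NO)[C:8](C)=O`, has its reacting atoms at the carbon-carbon single bond C8-C4. C8 is the carbonyl carbon of an acetyl group, so it bears a methyl group and a doubly bonded oxygen besides its bond to C4. C4 bears two nitrogens: one doubly bonded and capped by a hydrogen, the other singly bonded and carrying a hydrogen and a hydroxyl group. Four changes link the two molecules. C1-C4 forms, joining the methylene end to the carbon that holds the two nitrogens. N7-C8 forms, joining the methanimine nitrogen to the carbonyl carbon. C8-C4 breaks, and C1-N7 drops to a single bond. At the saddle point C1, C4, C8 and N7 form a ring of four atoms. In the product, `[H]/N=[C:4](/[CH2:1][NH:7][C:8](C)=O)NO`, C4 bears the methylene carbon C1 where the acetyl group stood, and N7 is an amide nitrogen, joined by single bonds to C1 and to the acetyl carbon C8. The two barriers told here count from the separated molecules; in this class two molecules meet at the saddle point; all at B3LYP-D3(BJ)/def2-SVP, geometries and harmonic frequencies too, as ideal gases at 298.15 K and 1 atm each. Three terms lead from the electronic barrier to the free energy of activation: zero-point energy, thermal enthalpy, and minus the temperature times the entropy, each as a change. This step has an electronic barrier of 54.8 kcal/mol; in free energy it stands at 67.9 kcal/mol: a correction of +13.1 kcal/mol. At the saddle point the two partners travel and tumble as one body; the free motion that is lost shows in the entropy term, +13.3 kcal/mol by itself. 41 of this class's steps give a median correction of +13.5 kcal/mol; their middle four fifths span +12.0 kcal/mol to +14.2 kcal/mol; the step told here lies inside that range. On a further step of the class add 13.5 kcal/mol to the electronic barrier and keep a margin of 1.5 kcal/mol: that held in at least four of five counted steps. 54.8 kcal/mol plus 13.5 kcal/mol makes 68.3 kcal/mol; computed: 67.9 kcal/mol; the gap, 0.4 kcal/mol, lies inside the margin.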